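Which bonds change when this nitrone meets this cyano compound, and what margin do I keep on the barrier of a further step of the same class?

Let us take the groups at the reacting atoms, reading them off the reaction as drawn: `C1CC1[N+:9](=[CH2:3])[O-:5].Fc1cc(F)cc([C:6]#[N:4])c1>>Fc1cc(F)cc([C:6]2=[N:4][CH2:3][N:9](C3CC3)[O:5]2)c1`.

The step drawn here, read from left to right, is a 1,3-dipolar cycloaddition of a nitrone to a cyano group.

The nitrone carries three reacting atoms in a row. C3 is a methylene end, with two hydrogens and a double bond to N9. N9 bears the formal positive charge and, as its third substituent, a cyclopropyl group, a three-membered carbon ring. O5 is bonded to N9 alone and bears the formal negative charge. In the partner, C6 is triply bonded to N4, and N4 has no other substituent. C6 is attached to a benzene ring, which has a fluorine atom at each of the two positions meta to the carbon bearing C6 and a hydrogen on each of the other three ring carbons.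

Now the bond changes. Two bonds form: C3-N4 joins the methylene end to the cyano nitrogen, and O5-C6 joins the oxygen to the cyano carbon. C3-N9 drops to a single bond. N4-C6 is drawn triple in the reactant and double in the product. The product is drawn with no formal charge on N9 or O5. It holds a five-membered ring, read round as C6, N4, C3, N9, O5.

Nothing was optimised in a solvent model: the gas-phase geometries are kept, and the energy in such a model is computed on them as they are; the zero of every barrier is the separated molecules; one level serves throughout, B3LYP-D3(BJ)/def2-SVP, and the energies are electronic. In the gas phase this step's barrier is 8.6 kcal/mol; in a conductor-like polarizable continuum model of acetonitrile it is 12.9 kcal/mol, and the shift is +4.3 kcal/mol. With 56 steps of this class counted, the shifts centre on a median of +4.1 kcal/mol, with eight of ten inside +1.6 kcal/mol to +6.2 kcal/mol; this step, itself counted, lies within that span. Where a further step of this class comes in, the class's rule gives that step's barrier in the conductor-like model of acetonitrile as the one in the gas phase plus 4.1 kcal/mol; the margin on that is 2.5 kcal/mol, the farthest that the span runs from its median; no error of a continuum model is in that margin, only the spread of the shift; at 2.5 kcal/mol the margin is over half of the median's 4.1 kcal/mol: the rule says which way the barrier shifts rather than how far. Carried out on this step, the rule gives 8.6 kcal/mol plus 4.1 kcal/mol, that is 12.7 kcal/mol; computed in the conductor-like model of acetonitrile, the barrier is 12.9 kcal/mol, a distance of 0.2 kcal/mol, inside the margin; the barrier in the gas phase, left as it is, lies 4.3 kcal/mol from the value computed in the conductor-like model of acetonitrile.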